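`Fc1c(F)c(F)c([C@@H:4]([CH:7]=[CH2:8])[O:2][C:3]#[N:1])c(F)c1F`

Two bonds carry this step. N1-C8 forms and O2-C4 breaks. In `Fc1c(F)c(F)c([C@@H:4]([CH:7]=[CH2:8])[O:2][C:3]#[N:1])c(F)c1F` the oxygen O2 joins C4 to the cyanate carbon C3, and C3 ends in N1. C4 also bears the vinyl group C7, C8 and the pentafluorophenyl ring.

What else has to shift as nitrogen takes the place of oxygen at the other end of the allyl unit? C4-C7 rises to a double bond and C7-C8 drops to a single bond. In the cyanate part, C3-O2 rises to a double bond and N1-C3 drops to a double bond. The result is the isocyanate `Fc1c(F)c(F)c(/[CH:4]=[CH:7]\[CH2:8][N:1]=[C:3]=[O:2])c(F)c1F`.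

Which atoms take part at the saddle point? N1, C3, O2, C4, C7 and C8 form a ring of six atoms there.

How high is the barrier, and what has to be named with it? A convention is needed: what follows is electronic energy at ωB97M-V/def2-TZVP on geometries from B3LYP-D3(BJ)/def2-SVP in the gas phase wherever nothing else is named, with each barrier counted from the reactant at its lowest located minimum. On these terms the saddle point stands at a barrier of 20.4 kcal/mol in electronic energy above the reactant at its lowest located minimum at ωB97M-V/def2-TZVP//B3LYP-D3(BJ)/def2-SVP in the gas phase.

From where is that counted? The lowest minimum of the reactant is one starting point. The minimum in which the path itself ends on the reactant side is another, and from it the calculation finds a barrier of 18.9 kcal/mol in electronic energy above the minimum at the reactant end of the path at ωB97M-V/def2-TZVP//B3LYP-D3(BJ)/def2-SVP in the gas phase.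

What do other levels make of the same geometries? Side by side, with the saddle point and the minima on both sides kept as optimised at B3LYP-D3(BJ)/def2-SVP, the barrier in electronic energy above the reactant at its lowest located minimum in the gas phase comes to 14.4 kcal/mol at B3LYP-D3(BJ)/def2-SVP, 21.5 kcal/mol at M06-2X/6-311+G(d,p), 21.8 kcal/mol at M06-2X/6-31G(d), 21.4 kcal/mol at ωB97X-D/def2-SVP and 20.4 kcal/mol at ωB97M-V/def2-TZVP.

How does each stand against the level of the geometry itself? For one functional in its two basis sets, going from B3LYP-D3(BJ)/def2-SVP to M06-2X/6-311+G(d,p)//B3LYP-D3(BJ)/def2-SVP, in electronic energy in the gas phase, raises the barrier, counted from the reactant at its lowest located minimum, by 7.1 kcal/mol, and going from B3LYP-D3(BJ)/def2-SVP to M06-2X/6-31G(d)//B3LYP-D3(BJ)/def2-SVP, in electronic energy in the gas phase, raises the barrier, counted from the reactant at its lowest located minimum, by 7.4 kcal/mol. For the remaining one, going from B3LYP-D3(BJ)/def2-SVP to ωB97X-D/def2-SVP//B3LYP-D3(BJ)/def2-SVP, in electronic energy in the gas phase, raises the barrier, counted from the reactant at its lowest located minimum, by 7.0 kcal/mol.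

What does a surrounding medium do to the number? With toluene as continuum, going from the gas phase to a conductor-like polarizable continuum model of toluene at B3LYP-D3(BJ)/def2-SVP, in electronic energy, lowers the barrier, counted from the reactant at its lowest located minimum, by 1.1 kcal/mol, while going from the gas phase to the SMD (solvation model based on density) continuum model of toluene at B3LYP-D3(BJ)/def2-SVP, in electronic energy, lowers the barrier, counted from the reactant at its lowest located minimum, by 1.8 kcal/mol.

And acetonitrile? In the conductor-like description, going from the gas phase to a conductor-like polarizable continuum model of acetonitrile at B3LYP-D3(BJ)/def2-SVP, in electronic energy, lowers the barrier, counted from the reactant at its lowest located minimum, by 2.1 kcal/mol. In the density-based description, going from the gas phase to the SMD (solvation model based on density) continuum model of acetonitrile at B3LYP-D3(BJ)/def2-SVP, in electronic energy, lowers the barrier, counted from the reactant at its lowest located minimum, by 3.0 kcal/mol.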